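`C[C:6]#[N+:1][O-:9].FC(F)[C:7](C1CC1)=[O:2]`

I begin with the ring of five atoms in which the bonds change: C6, N1, O9, C7 and O2. I write the step out so that I can read it: `C[C:6]#[N+:1][O-:9].FC(F)[C:7](C1CC1)=[O:2]>>C[C:6]1=[N:1][O:9][C@:7](C(F)F)(C2CC2)[O:2]1`. On the left I see a chain of three heavy atoms, C6, N1 and O9. C6 carries a methyl group and is triple-bonded to N1. N1 has a formal plus charge. O9 has a formal minus charge and is bonded to N1 alone. The other partner has a carbonyl group. C7 is its carbon and O2 its oxygen. C7 also carries a difluoromethyl group and a cyclopropyl group. On the right, O9 is joined to C7 and O2 is joined to C6, so a ring closes. Two bonds form: C6-O2 and O9-C7. O2-C7 drops to a single bond. C6-N1 is drawn triple on the left and double on the right. The formal charges are gone. As drawn, from left to right, this step is a 1,3-dipolar cycloaddition of a nitrile oxide to a carbonyl group.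

That gives me the bonds. Now I want the height of the climb. How high is it? From where do I count it? How far does the number move if I keep the structures and change the level?

I fix my convention now: energies are given in electronic energy at ωB97M-V/def2-TZVP//B3LYP-D3(BJ)/def2-SVP in the gas phase and a barrier is counted from the separated molecules, unless something else is named. For this saddle point the calculation gives a 10.0 kcal/mol barrier above the separated molecules, in electronic energy at ωB97M-V/def2-TZVP//B3LYP-D3(BJ)/def2-SVP in the gas phase.

The path also has a minimum at its reactant end, the complex of the two partners. That is a second zero. From it I get a 15.9 kcal/mol barrier above the complex of the two partners, in electronic energy at ωB97M-V/def2-TZVP//B3LYP-D3(BJ)/def2-SVP in the gas phase. How far apart do the two zeros lie? Counted from the complex of the two partners the barrier in electronic energy at B3LYP-D3(BJ)/def2-SVP in the gas phase is 7.5 kcal/mol higher than counted from the separated molecules. One caution: in a basis of this size each partner borrows the other's basis functions once the two are close, which lowers the complex and the transition state by a few kcal/mol against the separated molecules (basis-set superposition).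

That closes the question of the zero. Now I turn to the level. I keep the structures and change only the method behind the energy. One set of structures, the saddle point and the minima on both sides as optimised at B3LYP-D3(BJ)/def2-SVP, gives a barrier in electronic energy above the separated molecules in the gas phase of 8.2 kcal/mol at B3LYP-D3(BJ)/def2-SVP, 6.9 kcal/mol at B3LYP-D3(BJ)/6-31G(d), 8.5 kcal/mol at PBE0-D3(BJ)/def2-SVP, 12.9 kcal/mol at ωB97X-D/6-311+G(d,p) and 10.0 kcal/mol at ωB97M-V/def2-TZVP. Going from B3LYP-D3(BJ)/def2-SVP to B3LYP-D3(BJ)/6-31G(d)//B3LYP-D3(BJ)/def2-SVP, in electronic energy in the gas phase, lowers the barrier, counted from the separated molecules, by 1.3 kcal/mol. Next, going from B3LYP-D3(BJ)/def2-SVP to PBE0-D3(BJ)/def2-SVP//B3LYP-D3(BJ)/def2-SVP, in electronic energy in the gas phase, moves the barrier, counted from the separated molecules, by 0.3 kcal/mol: the two values count as about the same. Then, going from B3LYP-D3(BJ)/def2-SVP to ωB97X-D/6-311+G(d,p)//B3LYP-D3(BJ)/def2-SVP, in electronic energy in the gas phase, raises the barrier, counted from the separated molecules, by 4.7 kcal/mol.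

I end with where the step leads, the closed ring. The path has a reaction energy of -24.7 kcal/mol between the minima at the two ends of the path, in electronic energy at B3LYP-D3(BJ)/def2-SVP in the gas phase. The step shows a reaction energy of -33.4 kcal/mol between the minima at the two ends of the path, in electronic energy at ωB97M-V/def2-TZVP//B3LYP-D3(BJ)/def2-SVP in the gas phase.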